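What can be read off the drawn structures? The hydrogen member is `[H]/N=[CH:5]\[C:2](O)=[C:8](\C)[O:6]C`. C5 is the carbon of an imine group and is bonded to C2. C2 bears a hydroxyl group and is double-bonded to C8. C8 bears a methyl group and the methoxy oxygen O6. The whole step is `[H]/N=[CH:5]\[C:2](O)=[C:8](\C)[O:6]C>>[H]/N=[CH:5]\[O:6]C.C[C:8]#[C:2]O`.

Which bonds must change? C5-O6 forms, C2-C5 breaks and C8-O6 breaks. In the products C2 and C8 share a triple bond in `CC#CO`, and O6 sits on C5 in `[H]/N=C\OC`. The reacting atoms form a ring of four atoms at the transition state.

What is changed between the two members? Only the group on C5, a hydrogen atom in one and a methyl group in the other, `[H]/N=[C:5](C)\[C:2](O)=[C:8](\C)[O:6]C`. The varied group therefore sits directly on an atom that gains one bond and gives up another.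

What would one expect from the structures alone? The forecaster pictured C5 as carrying a partial positive charge at the saddle point. It reasoned that a methyl group there would feed electron density into that site, and that this should bring the transition state down relative to the reactant. The forecaster thought that the imidate product with the extra substituent would also be a gain, one that should show in part at the saddle point. It reasoned that the added group could cost something in the tight four-centre arrangement, and it expected this to trim the electronic effect. The forecaster expected the methyl member to have the lower barrier.

A word on the energies: what follows is electronic energy at B3LYP-D3/TZVP in the gas phase wherever nothing else is named, with each barrier counted from the reactant as the data set optimised it on its own. The energies are the RGD1 data set's own, at B3LYP-D3/TZVP; the set assigned each saddle point to its reaction with a trained classifier and reports no path followed from any of them at a DFT level; bond orders and charges are ours, at B3LYP-D3(BJ)/def2-SVP on the data set's geometries.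

On the two barriers: the blind forecast that the methyl member would have the lower barrier holds: the barrier in electronic energy at B3LYP-D3/TZVP in the gas phase (above the reactant as the data set optimised it on its own) for the hydrogen member, 84.1 kcal/mol, is higher than that for the methyl member, 82.5 kcal/mol. The size of the difference is the next question, and the barrier in electronic energy at B3LYP-D3/TZVP in the gas phase (above the reactant as the data set optimised it on its own) of the methyl member lies 1.6 kcal/mol below that of the hydrogen member. The blind forecast of 2.0 kcal/mol for the gap by which the methyl member would lie below the other, both barriers taken in electronic energy at B3LYP-D3/TZVP in the gas phase (above the reactant as the data set optimised it on its own), came out 0.4 kcal/mol too large, which counts as a hit.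

How far have the bonds at C5 come? For the meaning of the terms, the charges are IAO charges and the bond orders are of Wiberg's kind, in the IAO basis, at B3LYP-D3(BJ)/def2-SVP on the data set's geometries. In the hydrogen member, C5-O6 is further along than C2-C5 at the transition state of the hydrogen member, and C8-O6 is further along than C2-C5 at the transition state of the hydrogen member. For the other member, at the transition state of the methyl member, C2-C5 is less advanced than C5-O6, and at the transition state of the methyl member, C8-O6 is further along than C2-C5. As to its place between the two sides, the transition state is central in both members.

What is shared by the two saddle points? In the calculation, the two members are about the same in the share of its change in bond order that C5-O6 has made, the share of its change in bond order that C2-C5 has made, the share of its change in bond order that C8-O6 has made, the charge on C2, the charge on C8 and the charge on O6, all at the transition state.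

What differs there? On the atom that bears the varied group, the charge on C5 at the transition state of the hydrogen member, 0.17 e, is more negative than that at the transition state of the methyl member, 0.31 e.

Where do the product sides stand? The reaction energy in electronic energy at B3LYP-D3/TZVP in the gas phase (between the molecules of the two sides, each as the data set optimised it on its own) for the methyl member, 33.3 kcal/mol, is lower than that for the hydrogen member, 36.6 kcal/mol.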